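`O=[N+]([O-])[C@@H]1[C@H](C2CC2)[C@@H:4]2[CH:8]=[CH:9][C@H:2]1[C:1](=O)[O:3]2`

The question is what changes between the two sides of the step below, and what this step tells about a further step of its class. The nitro group sits on the ring carbon next to C2, and the cyclopropyl group sits on the ring carbon next to C4, in the reaction `O=[N+]([O-])[C@@H]1[C@H](C2CC2)[C@@H:4]2[CH:8]=[CH:9][C@H:2]1[C:1](=O)[O:3]2>>O=[C:1]=[O:3].O=[N+]([O-])[C@@H]1[C@H](C2CC2)[CH:4]=[CH:8][CH:9]=[CH:2]1`. As drawn, from left to right, this step is a retro-Diels-Alder loss of carbon dioxide from the bicyclic adduct of a 2-pyrone and an alkene.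

The reactant `O=[C:1]1[O:3][C@H:4]2[CH:8]=[CH:9][C@@H:2]1[C@H]([N+](=O)[O-])[C@@H]2C1CC1` is a bicyclic cyclic ester with C2 and C4 as its bridgeheads, each bearing one hydrogen. Three bridges of two atoms each run between these bridgeheads. One is the alkene bridge of C9 and C8, with C9 bound to C2 and C8 bound to C4. The second is the ester bridge, in which the carbonyl carbon C1 is bound to C2 and the ring oxygen O3 is bound to C4. The third is the saturated bridge of the two carbons that carry the nitro and cyclopropyl groups.

Two molecules stand on the product side. One is carbon dioxide, `O=[C:1]=[O:3]`, made up of C1, its carbonyl oxygen and O3. The other is the cyclohexadiene `O=[N+]([O-])[C@H]1[CH:2]=[CH:9][CH:8]=[CH:4][C@H]1C1CC1`, a single six-membered ring in which C2, C9, C8 and C4 form the four-carbon diene chain.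

C2-C1 breaks and C4-O3 breaks. No new bond joins two atoms that were apart in the reactant. O3-C1 rises to a double bond. C2-C9 and C8-C4 each rise to a double bond, and C9-C8 drops to a single bond.

A reaction energy is the difference between the separate, relaxed molecules of the two sides; the two levels differ in how the energy is computed, not in the structures: the geometries are those of B3LYP-D3(BJ)/def2-SVP; the energies are electronic, in the gas phase. The reaction energy of this step is -4.7 kcal/mol at B3LYP-D3(BJ)/def2-SVP, -3.7 kcal/mol at ωB97M-V/def2-TZVP, a shift of +1.0 kcal/mol. Over 384 counted steps of this class, the median shift is +1.5 kcal/mol and eight of ten fall between +0.7 kcal/mol and +2.7 kcal/mol; this step, one of those counted, lies inside that span. On a further step of the class, add 1.5 kcal/mol to its reaction energy at B3LYP-D3(BJ)/def2-SVP to estimate the one at ωB97M-V/def2-TZVP, allowing 1.2 kcal/mol, that span's farthest reach from its median; that margin is on the change of level alone. On this step: -4.7 kcal/mol plus 1.5 kcal/mol gives -3.2 kcal/mol; the calculation at ωB97M-V/def2-TZVP has -3.7 kcal/mol; the difference, 0.5 kcal/mol, is inside the margin.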